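`c1csc([C:6]#[N+:7][O-:9])c1.COC(=O)[C:4](Br)=[CH2:5]`

Start with the ring, everyone: five atoms, C6, N7, O9, C4 and C5, and here is how they come to be joined: `c1csc([C:6]#[N+:7][O-:9])c1.COC(=O)[C:4](Br)=[CH2:5]>>COC(=O)[C@@:4]1(Br)[O:9][N:7]=[C:6](c2cccs2)[CH2:5]1`. The step drawn here, read from left to right, is a 1,3-dipolar cycloaddition of a nitrile oxide to an alkene. Partner A is `[O-:9][N+:7]#[C:6]c1cccs1`, which bears C6, N7 and O9, and partner B is `[CH2:5]=[C:4](Br)C(=O)OC`, which bears C4 and C5.

What has to happen? Read the drawing: two bonds form, C6-C5 and O9-C4, C6-N7 drops to a double bond, and C5-C4 drops to a single bond. Now look at what sits on those atoms. C4 carries bromine and the ester group, C5 is a methylene end, and C6 carries the thiophene ring. That leaves you with two questions. Do the two new bonds arrive in one stage or in two? And which of them comes first?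

Take the sequence along the path. Along the path the bonds change in one stage, and along the path C6-C5 changes before O9-C4.

How long are the new bonds at the saddle point? The optimised structure has 2.12 Å for C6-C5 and 2.45 Å for O9-C4 at the transition state. For comparison, the ring closes with C6-C5 measuring 1.51 Å at the product end of the path and O9-C4 measuring 1.39 Å.

How far has each bond come? You need a scale for that: by bond order is meant the Wiberg bond order in the IAO basis, by charge the IAO charge, at B3LYP-D3(BJ)/def2-SVP. C6-C5 stands at 34% of its change in bond order at the transition state, and O9-C4 stands at 16% of its change in bond order. The two forming bonds have made 25% of their change in bond order on average, and the saddle point is early.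

Which partner gives electrons? Partner A has given up 0.03 e of charge at the transition state, and partner B has taken up 0.03 e of charge at the transition state. And which pair of frontier orbitals lies closer? The gap from the HOMO of partner B to the LUMO of partner A at B3LYP-D3(BJ)/def2-SVP, 5.5 eV, is larger than the gap from the HOMO of partner A to the LUMO of partner B at B3LYP-D3(BJ)/def2-SVP, 4.6 eV.

Now the energies. Unless the sentence names something else, read every energy as electronic energy at ωB97M-V/def2-TZVP on geometries from B3LYP-D3(BJ)/def2-SVP in the gas phase and every barrier as measured from the complex of the two partners. How high is the climb? The calculation gives a barrier that comes to 17.4 kcal/mol in electronic energy above the complex of the two partners at ωB97M-V/def2-TZVP//B3LYP-D3(BJ)/def2-SVP in the gas phase.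

What does it cost to bend each partner into shape? The electronic distortion energy of partner A at B3LYP-D3(BJ)/def2-SVP in the gas phase, 16.8 kcal/mol, is larger than that of partner B, 4.3 kcal/mol.

And where does the step end? In the calculation, the path closes with a reaction energy that comes to -45.2 kcal/mol in electronic energy between the minima at the two ends of the path at ωB97M-V/def2-TZVP//B3LYP-D3(BJ)/def2-SVP in the gas phase.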